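`[CH2:1]=[O+:9][O-:4].C[N:3](C)/[CH:8]=[CH:5]/C=O`

I need two new bonds, C1-C8 and O4-C5, and the reaction that asks for them is `[CH2:1]=[O+:9][O-:4].C[N:3](C)/[CH:8]=[CH:5]/C=O>>C[N:3](C)[C@H:8]1[CH2:1][O:9][O:4][C@@H:5]1C=O`. Nothing is drawn as breaking outright, so I turn to the double bonds. C1-O9 drops to a single bond. C8-C5 drops to a single bond.

Now the left molecule. C1 is a methylene carbon, double-bonded to O9. O9 carries the positive charge. O4, bonded to O9, carries the negative one. Now the right molecule. C8 and C5 share the double bond. N3, with its two methyl groups, stands on C8. A formyl group stands on C5. Each new bond joins one atom of the left molecule to one atom of the right molecule: C1 to C8, O4 to C5. The chain C1, O9, O4 stays in one piece. The product is a five-membered ring with two neighbouring oxygens in it. The amino group and the formyl group both stay outside that ring. I commit to that map of the atoms.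

The step drawn here, read from left to right, is a 1,3-dipolar cycloaddition of a carbonyl oxide to an alkene.

The calculation has an exo transition state, with the formyl group s-cis to the C8-C5 double bond. That leaves me with open matters, and I take them one at a time. I need heights and distances now, so I fix the terms for them. What follows is electronic energy at B3LYP-D3(BJ)/def2-SVP in the gas phase wherever nothing else is named, with each barrier counted from the complex of the two partners. By bond order is meant the Wiberg bond order in the IAO basis.

I look at the two atom pairs, C1 with C8 and O4 with C5. At 2% of the stretch of the path in which the bonds change the electronic energy at B3LYP-D3(BJ)/def2-SVP in the gas phase is 6.2 kcal/mol above the complex of the two partners, with C1-C8 at 2.65 Å (bond order 0.07), O4-C5 at 2.67 Å (0.05).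

Where does the transition state lie? The transition state comes at 45% of the stretch of the path in which the bonds change.

What are the two distances at that point? At 45% of the stretch of the path in which the bonds change the electronic energy at B3LYP-D3(BJ)/def2-SVP in the gas phase is 11.4 kcal/mol above the complex of the two partners, with C1-C8 at 2.13 Å (bond order 0.37), O4-C5 at 2.25 Å (0.27).

How high is the barrier? The calculation puts the climb at an 11.4 kcal/mol barrier in electronic energy above the complex of the two partners at B3LYP-D3(BJ)/def2-SVP in the gas phase, and beside it stands a 13.9 kcal/mol barrier in electronic energy above the complex of the two partners at ωB97M-V/def2-TZVP//B3LYP-D3(BJ)/def2-SVP in the gas phase.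

How far have the bond changes come at the transition state? Judged by how far the bond changes have come at the transition state, 33% on average (under 40% early, over 60% late), the transition state is early; the per cent of the stretch says where it lies on the way, which is another measure.

I note the overall form of the path as well. The path has a single stage.

Back to the same two atom pairs, C1 with C8 and O4 with C5, at the last point I take. At 97% of the stretch of the path in which the bonds change the electronic energy at B3LYP-D3(BJ)/def2-SVP in the gas phase is 23.4 kcal/mol below the complex of the two partners, with C1-C8 at 1.57 Å (bond order 0.93), O4-C5 at 1.61 Å (0.85).

The point at 97% of that stretch is not the path's end: its energy stands 10.0 kcal/mol above the minimum at the product end of the path. The calculation has a reaction energy in electronic energy between the minima at the two ends of the path at B3LYP-D3(BJ)/def2-SVP in the gas phase that comes to -33.4 kcal/mol. This step's reaction energy is better taken from ωB97M-V/def2-TZVP, which on the same geometries gives -42.0 kcal/mol.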